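`CC(C)O[C:6]1=[C:2](Cl)[C:3](=[O:5])[C:8](=[O:9])[O:7]1>>CC(C)O[C:6]([C:2](Cl)=[C:3]=[O:5])=[O:7].[C-:8]#[O+:9]`

`CC(=O)c1ccc([C:6]2=[C:2](Cl)[C:3](=[O:5])[C:8](=[O:9])[O:7]2)cc1>>CC(=O)c1ccc([C:6]([C:2](Cl)=[C:3]=[O:5])=[O:7])cc1.[C-:8]#[O+:9]`

The two reactions drawn here belong to one class: read from left to right, each is a loss of carbon monoxide from a furan-2,3-dione to an alpha-oxoketene.

The single change between the two drawings is the group on C6. The isopropoxy member has an isopropoxy group joined to C6 through its oxygen. The 4-acetylphenyl member has a benzene ring joined to C6 through a ring carbon, with an acetyl group on the opposite ring carbon. The rest of the two starting materials is identical. Each has a five-membered ring of four carbons and one oxygen. In that ring, O7 is bonded to C6 and C8, C8 carries the carbonyl oxygen O9, C3 carries the carbonyl oxygen O5, and C2 carries the chlorine and is double-bonded to C6.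

In both reactions, O7-C8 and C8-C3 break, and the drawing shows no new bond between atoms that started apart. C8 and O9 leave as carbon monoxide, and C8-O9 rises to a triple bond. In the remaining chain, O7-C6 rises to a double bond, C3-C2 rises to a double bond, and C2-C6 drops to a single bond. The changed group therefore sits on C6, an atom in neither broken bond, but one bonded to O7 and with two bonds that change as drawn. The organic product is an open chain: C2 still holds the chlorine and is joined to the ketene unit of C3 and O5 on one side and to the new C6 carbonyl on the other. That carbonyl belongs to an ester group in the isopropoxy member and to an aryl ketone in the 4-acetylphenyl member.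

Which barrier is the lower is said only for gaps over 1.0 kcal/mol; the zero of both barriers is the reactant at its lowest located minimum; all barriers here are electronic energies from one level, B3LYP-D3(BJ)/def2-SVP; one set of geometries, from the gas phase, serves both media.

In the gas phase one finds a barrier of 21.1 kcal/mol for the isopropoxy member and of 35.0 kcal/mol for the 4-acetylphenyl member: the isopropoxy member has the lower one, by 13.9 kcal/mol.

The barriers in a conductor-like polarizable continuum model of acetonitrile are 25.2 kcal/mol for the isopropoxy member and 37.7 kcal/mol for the 4-acetylphenyl member; the isopropoxy member's is the lower by 12.5 kcal/mol.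

From the gas phase to the conductor-like model of acetonitrile the isopropoxy member's barrier moves by +4.1 kcal/mol and the 4-acetylphenyl member's by +2.7 kcal/mol; with its sign, as the 4-acetylphenyl member's barrier less the isopropoxy member's, the gap reads +13.9 kcal/mol and then +12.5 kcal/mol: a move of 1.4 kcal/mol.

With 345 pairs of 238 reactions of this class counted, 3.0 kcal/mol is the median size of a barrier's move and 0.4 kcal/mol that of a gap's; eight of ten gaps move by 0.9 kcal/mol or less; 196 of the pairs have a gap that is called in the gas phase: in the conductor-like model of acetonitrile the order is kept in 183 of these, turned round in none and too close to call in 13; this pair is among those counted.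

When a further pair of the class is taken up, the gap in the gas phase carries over to the conductor-like model of acetonitrile as it is, within 0.9 kcal/mol in eight cases of ten; against a gap's 0.4 kcal/mol, a barrier's own median move is 3.0 kcal/mol: twice as much or more; none of these numbers says how accurate the continuum model is.

This pair's own move of the gap, 1.4 kcal/mol, lies beyond the 0.9 kcal/mol of eight in ten; the order of the two holds, with the isopropoxy member the lower in the gas phase as in the conductor-like model of acetonitrile.

How often such an estimate holds was counted on some computed cases of the class; for further cases it may hold less often.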